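How high is the barrier for this step, and what does its transition state look like: `C/[N:1]=[CH:2]/[CH:8]=[C:6](/c1ccco1)[O:3][SiH:9](C)C>>C[N:1](/[CH:2]=[CH:8]\[C:6](c1ccco1)=[O:3])[SiH:9](C)C`?

On seeing the two structures, the forecaster pictured silicon leaving O3 and being captured by the lone pair on N1 in a cyclic arrangement. Before we follow that thought, let us read the drawing together. In the reactant, N1 carries a methyl group and is double-bonded to C2. C2 is joined to C8, C8 is double-bonded to C6, and C6 bears O3 and a furan ring. O3 carries Si9, a silicon with two methyl groups and one hydrogen. In the product, Si9 sits on N1 and C6 is double-bonded to O3. So N1-Si9 forms and O3-Si9 breaks. Along the chain, N1-C2 drops to a single bond, C2-C8 rises to a double bond, C8-C6 drops to a single bond and C6-O3 rises to a double bond.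

As drawn, from left to right, this step is a 1,5-shift of a silyl group from oxygen to nitrogen.

Now back to the forecaster. The forecaster pictured a pentacoordinate silicon at the transition state with N1 and O3 roughly apical. It reasoned that silicon would tolerate such a hypervalent arrangement easily. The forecaster argued that the new conjugation would drive the step even though a weaker nitrogen-silicon bond would replace an oxygen-silicon bond. It assumed that a rotation about C2-C8 would have to come before the shift and that this rotation would add to the barrier. The forecaster concluded that the conjugation gain and the ease at silicon would fix its figure for the barrier. The forecaster judged that making and breaking at silicon would be well synchronized, so the transition state should be central. Both partial bonds should be stretched over their equilibrium values, with the forming bond expected to be longer than the breaking one.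

Let us take the two bonds at silicon one at a time. For the bond that breaks, the calculation has an O3-Si9 distance of 1.70 Å at the reactant end of the path and an O3-Si9 distance of 1.92 Å at the transition state. The forecast of 2.05 Å for O3-Si9 is 0.13 Å longer than the calculated value and counts as a hit. For the bond that forms, the optimised structures have an N1-Si9 distance of 1.81 Å at the product end of the path and an N1-Si9 distance of 1.97 Å at the transition state. The forecast of 2.25 Å for N1-Si9 is 0.28 Å longer than the calculated value.

How far has each bond come on its way? Here the bond orders are of Wiberg's kind, in the IAO basis and the charges are IAO charges, at B3LYP-D3(BJ)/def2-SVP. The saddle point has a bond order of 0.54 for N1-Si9 at the transition state and a bond order of 0.44 for O3-Si9. N1-Si9 has made 70% of its change in bond order, and O3-Si9 has made 44% of its change in bond order. On average the two forming and breaking bonds stand at 57% of their change in bond order. At the transition state, N1-Si9 is further along than O3-Si9. Making and breaking at silicon are thus less well synchronized than the forecaster expected. The blind forecast that the transition state would be central holds: this is a central transition state.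

Now look along the chain, where the saddle point has a bond order of 1.35 for C2-C8 at the transition state and a bond order of 1.35 for C8-C6. The two bonds at its ends come with a bond order of 1.33 for C6-O3 and a bond order of 1.52 for N1-C2.

What about the charges on the three atoms involved in the move? For the silicon the calculation has a charge of 1.16 e on Si9 at the reactant end of the path and a charge of 1.08 e on Si9 at the transition state. The oxygen it leaves has a charge of -0.56 e on O3 at the reactant end of the path and a charge of -0.50 e on O3 at the transition state. The nitrogen that receives it has a charge of -0.29 e on N1 at the reactant end of the path and a charge of -0.30 e on N1 at the transition state.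

That leaves the energy, your first question. In what comes now, the level is ωB97M-V/def2-TZVP//B3LYP-D3(BJ)/def2-SVP in the gas phase and the energies are given in free energy (harmonic, 1 M), unless something else is named; a barrier is counted from the reactant at its lowest located minimum. Comparing the two sides, the calculation has a 1.5 kcal/mol reaction energy in free energy (harmonic, 1 M) between the separate, relaxed molecules of the two sides at ωB97M-V/def2-TZVP//B3LYP-D3(BJ)/def2-SVP in the gas phase. The surrounding medium comes into the question next. Going from the gas phase to a conductor-like polarizable continuum model of toluene at B3LYP-D3(BJ)/def2-SVP, in electronic energy, lowers the barrier, counted from the reactant at its lowest located minimum, by 1.1 kcal/mol. Going from the gas phase to a conductor-like polarizable continuum model of acetonitrile at B3LYP-D3(BJ)/def2-SVP, in electronic energy, lowers the barrier, counted from the reactant at its lowest located minimum, by 2.2 kcal/mol. Back in the gas phase, here is the height of the barrier itself. Keeping the structures of the saddle point and of the minima on both sides as B3LYP-D3(BJ)/def2-SVP gave them, the barrier in free energy (harmonic, 1 M) above the reactant at its lowest located minimum in the gas phase is 8.1 kcal/mol at B3LYP-D3(BJ)/def2-SVP, 8.8 kcal/mol at B3LYP/6-31G(d), 7.8 kcal/mol at ωB97X-D/def2-SVP, 8.7 kcal/mol at ωB97X-D/def2-TZVP and 8.3 kcal/mol at ωB97M-V/def2-TZVP. The blind forecast of 24.0 kcal/mol for the barrier in free energy (harmonic, 1 M) above the reactant at its lowest located minimum at ωB97M-V/def2-TZVP//B3LYP-D3(BJ)/def2-SVP in the gas phase lies 15.7 kcal/mol over the calculated value.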